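Which bonds change in this step, and what does its barrier come to in two kinds of calculation?

Let us begin with the groups that sit on or next to the reacting atoms, as the structures draw them: `Clc1ccc([C:6]#[N+:2][S-:7])cc1.O=C[CH:4]=[CH2:5]>>O=C[C@@H:4]1[C:6](c2ccc(Cl)cc2)=[N:2][S:7][CH2:5]1`. The step drawn here, read from left to right, is a 1,3-dipolar cycloaddition of a nitrile sulfide to an alkene.

The nitrile sulfide `[S-:7][N+:2]#[C:6]c1ccc(Cl)cc1` is a chain of three atoms, carbon, nitrogen and sulfur, attached to a benzene ring. C6 is the carbon end of that chain. It bears the ring, which carries a chlorine atom opposite the point of attachment, and a triple bond joins it to N2. N2 bears the formal positive charge. S7, at the other end of the chain, bears the formal negative charge and has no further substituent.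

The alkene `[CH2:5]=[CH:4]C=O` has its double bond between C4 and C5. C4 bears one hydrogen and a formyl group, so the carbonyl carbon stands directly next to a reacting atom. C5 is a methylene end with two hydrogens and no other group.

Now match the ends of the chain with the ends of the alkene. C6-C4 forms, joining the carbon with the chlorophenyl ring to the carbon with the formyl group. S7-C5 is the other new bond. C4-C5 drops to a single bond, and C6-N2, drawn triple in the nitrile sulfide, is drawn double in the product. No bond breaks in the drawing.

The product `O=C[C@H:4]1[CH2:5][S:7][N:2]=[C:6]1c1ccc(Cl)cc1` holds a new five-membered ring of C4, C6, N2, S7 and C5 and carries neither formal charge. C4 is now a stereocentre, drawn with one configuration.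

Counted from the complex of the two partners: electronic energies, gas phase, geometries from B3LYP-D3(BJ)/def2-SVP throughout. Counted from the separated molecules this step's barrier at M06-2X/def2-TZVP is 5.2 kcal/mol: the two first bind to a complex 6.5 kcal/mol below them, and it is from that complex that the climb to the saddle point starts; so the barriers here count from it. This step's barrier is 11.7 kcal/mol at M06-2X/def2-TZVP and 10.8 kcal/mol at ωB97M-V/def2-TZVP: it moves by -0.9 kcal/mol. Of its class 667 steps are computed alike: for them that move has a median of -0.9 kcal/mol, and eight of ten lie between -1.5 kcal/mol and -0.3 kcal/mol: this step lies inside that span. The barrier at M06-2X/def2-TZVP with the class's median added came within 0.6 kcal/mol of the barrier at ωB97M-V/def2-TZVP in eight of ten or more of these steps: allow for as much on a next step of the class. For this step the sum is 10.8 kcal/mol and the barrier at ωB97M-V/def2-TZVP 10.8 kcal/mol: 0.0 kcal/mol apart, within the allowance; taken as it is, the barrier at M06-2X/def2-TZVP misses that at ωB97M-V/def2-TZVP by 0.9 kcal/mol; this step is one of the 667 steps counted.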